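`[Cl:9][C:3][Cl:5].O=C(C[C:2]#[CH:4])C(F)(F)F`

The bonds to make are C3-C4 and C3-C2, and you can read them off the reaction as drawn: `[Cl:9][C:3][Cl:5].O=C(C[C:2]#[CH:4])C(F)(F)F>>O=C(C[C:2]1=[CH:4][C@@:3]1([Cl:9])[Cl:5])C(F)(F)F`. As drawn, from left to right, this step is an addition of a singlet carbene to an alkyne (a cyclopropene forms).

What are the two molecules? One partner, `[Cl:9][C:3][Cl:5]`, is dichlorocarbene: C3 has two bonds, one to Cl9 and one to Cl5, and carries no formal charge. The other partner, `[CH:4]#[C:2]CC(=O)C(F)(F)F`, is a terminal alkyne: C4 bears one hydrogen, and C2 bears a methylene group. Where does that chain lead? The methylene group is joined to a carbonyl carbon, and that carbon bears a trifluoromethyl group, so one carbon stands between the alkyne and the ketone. You can see that C2 and C4 carry different groups.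

Which atoms do you watch? Watch three: C3 of the carbene, and C2 and C4 of the alkyne. Does anything break? As drawn, no bond breaks: two bonds form, both at C3, one to each end of C4-C2, which is a triple bond in the alkyne. And the chlorines? Cl9 and Cl5 stand on C3 on both sides of the arrow. The methylene group, the carbonyl group and the trifluoromethyl group also appear on both sides, with the same connections.

What is new in the product? You now have a three-membered ring of C2, C3 and C4, with C4-C2 as its double bond. Count the bonds at C3: two in the carbene, four in the product, where it is a ring carbon bearing both chlorines.

Counted from the complex of the two partners: electronic energies, gas phase, geometries from B3LYP-D3(BJ)/def2-SVP throughout. The barriers here count from the complex to which the two molecules first bind: at B3LYP-D3(BJ)/def2-SVP it lies 6.9 kcal/mol below them, and from them the barrier would read -2.4 kcal/mol, a negative number. Keep basis-set superposition in mind: with a double-zeta basis, partners that sit close use each other's basis functions, so the complex and the saddle point both come out a few kcal/mol too low relative to the separated molecules. At B3LYP-D3(BJ)/def2-SVP this step's barrier is 4.5 kcal/mol, at B3LYP-D3(BJ)/def2-TZVP 5.3 kcal/mol: a move by +0.8 kcal/mol. The class's own record, 111 steps computed alike: a median move of +0.6 kcal/mol, eight of ten from 0.0 kcal/mol to +1.1 kcal/mol: this step lies inside that span. In eight of ten or more of these steps the class's median, added to the barrier at B3LYP-D3(BJ)/def2-SVP, gave the barrier at B3LYP-D3(BJ)/def2-TZVP to within 0.6 kcal/mol: on a next step of the class computed alike allow for that much. On this step itself 4.5 kcal/mol with the median added gives 5.1 kcal/mol, 0.2 kcal/mol from the 5.3 kcal/mol at B3LYP-D3(BJ)/def2-TZVP: within that allowance; with nothing added the two barriers lie 0.8 kcal/mol apart; this step is one of the 111 steps counted.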